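The forecaster saw the drawn structures, the list of bonds that change, the level of theory and the medium; it saw no number from the calculation. The reactant is `N/[C:4](=[N:7]/[C:9](=O)[CH3:3])[CH2:6]O`, and the products are methanol `O[CH3:6]`, ketene `O=[C:9]=[CH2:3]` and cyanamide `N[C:4]#[N:7]`. One molecule gives three. Between reactant and products, C6-H3 forms, while C3-H3 breaks, C9-N7 breaks and C6-C4 breaks. The reacting atoms H3, C3, C9, N7, C4 and C6 make up a ring of six atoms at the transition state.

The forecaster reasoned that the fragments cost energy, because a ketene was thought to be a high-energy cumulene and the reactant was thought to profit from conjugation between its acyl group and its amidine unit. The forecaster concluded that the transition state should therefore be late, with the three breaking bonds stretched and the new bond to hydrogen short. On the barrier, the forecaster argued that three sigma bonds would have to be weakened at once. It mistook the methyl carbon C3, which is alpha to the carbonyl group, for an unactivated one, and reasoned that the hydrogen would go from there to a saturated carbon, with no heteroatom to help. The amino group on C4 and the hydroxyl group on C6 were expected to lend the moving hydrogen next to no support. The forecaster inferred that the barrier should exceed that of a simple retro-ene reaction with a good hydrogen donor. For the hydrogen between its two carbons, the forecaster expected the breaking bond to be stretched and the forming bond to be the shorter of the two.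

The geometry of the saddle point comes next. The calculation gives C6-H3 at 1.40 Å and C3-H3 at 1.45 Å and C9-N7 at 1.54 Å and C6-C4 at 2.53 Å at the transition state. For the two bonds to the hydrogen, C3-H3 at the transition state, 1.45 Å, is longer than C6-H3, 1.40 Å. How far each bond has changed needs a definition: the charges are IAO charges and the bond orders are of Wiberg's kind, in the IAO basis, at B3LYP-D3(BJ)/def2-SVP on the data set's geometries. In these terms C6-H3 has made 51% of its change in bond order at the transition state, and C3-H3 has made 57% of its change in bond order. Among the heavy atoms of the ring, C6-C4 has made 78% of its change in bond order, and C9-N7 has made 31% of its change in bond order. The calculation finds that at the transition state, C9-N7 is less advanced than C6-C4. The two bonds that take up multiple-bond character appear as C3-C9 with a bond order of 1.23 at the transition state and C4-N7 with a bond order of 2.20. Over the whole set, the four forming and breaking bonds have made 54% of their change in bond order on average. The charges at the two carbons that share the hydrogen are given as a charge of -0.50 e on C3 and a charge of -0.27 e on C6, with a charge of 0.15 e on H3.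

The question of height follows, and with it a convention: the level is B3LYP-D3/TZVP in the gas phase and the energies are given in electronic energy, unless something else is named; a barrier is counted from the reactant as the data set optimised it on its own. Bond orders and charges are ours, at B3LYP-D3(BJ)/def2-SVP on the geometries of the RGD1 data set; the energies are that set's own, at B3LYP-D3/TZVP; the set assigned the saddle point to this reaction with a trained classifier, and it reports no path followed from it at a DFT level. The calculation gives a barrier in electronic energy at B3LYP-D3/TZVP in the gas phase (above the reactant as the data set optimised it on its own) that comes to 105.4 kcal/mol. The balance between the two sides is a reaction energy of 55.5 kcal/mol in electronic energy at B3LYP-D3/TZVP in the gas phase (between the molecules of the two sides, each as the data set optimised it on its own). For the back reaction of the three fragments the calculation gives a reverse barrier in electronic energy at B3LYP-D3/TZVP in the gas phase (above the separate products, each as the data set optimised it on its own) that comes to 49.9 kcal/mol.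

The verdicts can now be taken item by item. On the height: the blind forecast of 58.0 kcal/mol for the barrier in electronic energy at B3LYP-D3/TZVP in the gas phase (above the reactant as the data set optimised it on its own) lies 47.4 kcal/mol under the calculated value. On the position of the saddle point: the blind forecast that the transition state would be late does not hold: this is a central transition state. On the forming bond to hydrogen: the blind forecast of 1.32 Å for C6-H3 at the transition state is 0.08 Å shorter than the calculated value and counts as a hit. On the breaking bond to hydrogen: the forecast of 1.42 Å for C3-H3 is 0.03 Å shorter than the calculated value and counts as a hit.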